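What did the forecaster have to go on? Only the drawn structures, `C=[C:4]([N:3]=[C:8](N)N)[N:7](C)N` and `C=[C:4]=[N:3][C:8](N)(N)[N:7](C)N`, the list of bonds that change, and the method to be used. It saw no energy, no distance and no bond order. The drawing says this: N7 carries a methyl group and an amino group and is bonded to C4. C4 is bonded to N3. N3 is doubly bonded to C8, which carries two amino groups. In the step N7-C4 breaks and N7-C8 forms, so N7 moves from one carbon to the other across N3.

How did the reasoning go from there? The forecaster pictured a four-membered ring with N7 straddling the two carbons. It reasoned that the lone pair of N7 would attack C8. The forecaster thought that the two amino groups on C8 would make that carbon a reluctant electrophile. It thought that N7 would already share its lone pair with the vinyl carbon. The forecaster judged that the product would have given up conjugation, so it expected the step to cost energy. A small ring with a migrating heavy atom should, in the forecaster's view, carry a high barrier. The forecaster inferred that the saddle point would lie toward the product side. There the new bond should be advanced and the old bond should be stretched.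

What has to be known before anything else? That the stationary point is a saddle point at all, and what moves in it. The optimised structure has a single imaginary frequency of 380i cm-1. Within that mode, N7-C4 makes up 93% of the stretching of the two forming and breaking bonds in the imaginary mode.

How far apart are the atoms there? For the bond that is being made, the geometry shows N7-C8 at 1.62 Å at the transition state, to be set beside N7-C8 at 1.48 Å at the product end of the path. The blind forecast of 1.75 Å for N7-C8 at the transition state is 0.13 Å longer than the calculated value and counts as a hit. For the bond that is being given up, the starting value is N7-C4 at 1.39 Å at the reactant end of the path, and the saddle point has N7-C4 at 1.90 Å at the transition state. On this second distance, the forecast of 1.95 Å for N7-C4 is 0.05 Å longer than the calculated value and counts as a hit.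

Distances alone do not say how much bonding is left, and a definition is needed: the bond orders are of Wiberg's kind, in the IAO basis and the charges are IAO charges, at B3LYP-D3(BJ)/def2-SVP. The analysis finds N7-C8 with a bond order of 0.75 at the transition state and N7-C4 with a bond order of 0.44. The two bonds of the backbone change as well, with C8-N3 with a bond order of 0.98 and C4-N3 with a bond order of 1.66. Where along the path does that place the saddle point? In the calculation, the two forming and breaking bonds have made 71% of their change in bond order on average. As to the position, the blind forecast that the transition state would be late holds: the transition state is late.

What remains is the energy, and a convention must be fixed for it: the level is ωB97M-V/def2-TZVP//B3LYP-D3(BJ)/def2-SVP in the gas phase and the energies are given in electronic energy, unless something else is named; a barrier is counted from the minimum at the reactant end of the path. How does the far end of the path compare with the start? The step has a reaction energy of 24.4 kcal/mol in electronic energy between the minima at the two ends of the path at ωB97M-V/def2-TZVP//B3LYP-D3(BJ)/def2-SVP in the gas phase. How high is the climb, and does it depend on the functional? One functional yields a 57.4 kcal/mol barrier in electronic energy above the minimum at the reactant end of the path at B3LYP-D3(BJ)/def2-SVP in the gas phase. A second one yields a 55.7 kcal/mol barrier in electronic energy above the minimum at the reactant end of the path at M06-2X/def2-TZVP//B3LYP-D3(BJ)/def2-SVP in the gas phase. The third returns a 54.0 kcal/mol barrier in electronic energy above the minimum at the reactant end of the path at ωB97M-V/def2-TZVP//B3LYP-D3(BJ)/def2-SVP in the gas phase. The blind forecast of 42.0 kcal/mol for the barrier in electronic energy above the minimum at the reactant end of the path at ωB97M-V/def2-TZVP//B3LYP-D3(BJ)/def2-SVP in the gas phase lies 12.0 kcal/mol under the calculated value.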